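The reaction as drawn is `C/[CH:8]=[CH:1]/[CH:4]=[CH:9]/C.COCC[CH:6]=[O:5]>>COCC[C@H:6]1[C@@H:8](C)[CH:1]=[CH:4][C@@H:9](C)[O:5]1`. Both ends of the conjugated chain, C8 and C9, carry a methyl group, and the inner carbons C1 and C4 carry hydrogen alone. The carbonyl carbon C6 carries hydrogen and a two-carbon chain that ends in a methoxy group; O5 carries no further group. As drawn, from left to right, this step is a hetero-Diels-Alder reaction of a diene with a heterodienophile. Two bonds form, C8-C6 and C9-O5. The product contains a six-membered ring. C1-C4 rises to a double bond. C8-C1 and C4-C9 drop to single bonds, and C6-O5 drops to a single bond. In the product ring, the chain on C6 and the methyl group on C8 stand on adjacent atoms. The transition state is endo, and its reacting atoms form a ring of six atoms.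

How high does this saddle point stand? From which starting point is its height counted, and what becomes of the number when the same geometries are taken to other levels? Unless something else is named, barriers are counted from the separated molecules and given in electronic energy, in the gas phase, at ωB97M-V/def2-TZVP//B3LYP-D3(BJ)/def2-SVP. On this count, the calculation gives a barrier that comes to 24.7 kcal/mol above the separated molecules, in electronic energy at ωB97M-V/def2-TZVP//B3LYP-D3(BJ)/def2-SVP in the gas phase.

A second zero lies at the reactant end of the path, in the complex that the two partners form. The same saddle point, reached from that minimum, presents a barrier that comes to 26.2 kcal/mol above the complex of the two partners, in electronic energy at ωB97M-V/def2-TZVP//B3LYP-D3(BJ)/def2-SVP in the gas phase. How far apart do the two zeros lie at the level of the geometries? Counted from the complex of the two partners the barrier in electronic energy at B3LYP-D3(BJ)/def2-SVP in the gas phase is 2.8 kcal/mol higher than counted from the separated molecules. The depth of the complex is no sharp number here: in a double-zeta basis close partners borrow each other's basis functions, and that lowers both the complex and the transition state by a few kcal/mol against the separated molecules.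

The next question concerns the level of theory, with the structures themselves held unchanged. On the geometries optimised at B3LYP-D3(BJ)/def2-SVP, the saddle point's and those of the minima on both sides, the barrier in electronic energy above the separated molecules in the gas phase comes to 20.2 kcal/mol at B3LYP-D3(BJ)/def2-SVP, 29.1 kcal/mol at B3LYP/6-31G(d), 19.5 kcal/mol at B3LYP-D3(BJ)/6-31G(d), 20.8 kcal/mol at PBE0-D3(BJ)/def2-TZVP and 24.7 kcal/mol at ωB97M-V/def2-TZVP. Each value can now be set against the level of the geometries. For the first comparison, in electronic energy in the gas phase, the change from B3LYP-D3(BJ)/def2-SVP to B3LYP/6-31G(d)//B3LYP-D3(BJ)/def2-SVP raises the barrier, counted from the separated molecules, by 8.9 kcal/mol. A second comparison takes the same reference: in electronic energy in the gas phase, the change from B3LYP-D3(BJ)/def2-SVP to B3LYP-D3(BJ)/6-31G(d)//B3LYP-D3(BJ)/def2-SVP moves the barrier, counted from the separated molecules, by 0.7 kcal/mol: the two values count as about the same. The third starts there as well: in electronic energy in the gas phase, the change from B3LYP-D3(BJ)/def2-SVP to PBE0-D3(BJ)/def2-TZVP//B3LYP-D3(BJ)/def2-SVP moves the barrier, counted from the separated molecules, by 0.6 kcal/mol: the two values count as about the same.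

Where does the step lead? The path ends with a reaction energy that comes to -16.9 kcal/mol between the minima at the two ends of the path, in electronic energy at B3LYP-D3(BJ)/def2-SVP in the gas phase. The step has a reaction energy that comes to -20.0 kcal/mol between the minima at the two ends of the path, in electronic energy at ωB97M-V/def2-TZVP//B3LYP-D3(BJ)/def2-SVP in the gas phase.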